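Student: When someone quotes the barrier of this step, which of the possible numbers do they mean?

Tutor: Let us begin with the groups around the reacting atoms in `C[C-:2]([CH:4]=[CH2:6])[N+:1]#[C:8]c1ccoc1>>C[C:2]1=[CH:4][CH2:6][C:8](c2ccoc2)=[N:1]1`. C2 carries a methyl group and a vinyl group, made up of C4 and C6, and it is also bonded to N1. C2 holds the formal negative charge and N1 the formal positive one. N1 is triple-bonded to C8, and C8 carries a furan ring. C6 is the methylene end of the vinyl group. Across the arrow, C8-C6 forms, N1-C8 drops to a double bond, C4-C6 drops to a single bond and C2-C4 rises to a double bond. The product contains a five-membered ring with one nitrogen atom in it. The step drawn here, read from left to right, is a 1,5-electrocyclisation of a C-vinyl nitrile ylide.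

So there is one saddle point between these two structures, and your question splits into parts. How high is that saddle point, and what happens to the figure when the kind of energy changes? From where is it counted? Where does the step lead?

We need a convention before any figure can be quoted, so we start from the setting, unless another is named: electronic energy, ωB97M-V/def2-TZVP//B3LYP-D3(BJ)/def2-SVP, the gas phase, with a barrier measured from the reactant at its lowest located minimum. On that footing, the saddle point has an 8.3 kcal/mol barrier above the reactant at its lowest located minimum, in electronic energy at ωB97M-V/def2-TZVP//B3LYP-D3(BJ)/def2-SVP in the gas phase. Now take the kinds of energy one at a time. With zero-point energy included, the calculation arrives at an 8.0 kcal/mol barrier above the reactant at its lowest located minimum, in electronic energy with zero-point energy at ωB97M-V/def2-TZVP//B3LYP-D3(BJ)/def2-SVP in the gas phase.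

The enthalpy of activation is the enthalpy difference between the saddle point and the reactant, in which zero-point energy, thermal energy and a pressure-volume term join the electronic energy. For this step the enthalpy count comes to a 7.3 kcal/mol barrier above the reactant at its lowest located minimum, in enthalpy at ωB97M-V/def2-TZVP//B3LYP-D3(BJ)/def2-SVP in the gas phase. Free energy comes next, and the step has a 9.3 kcal/mol barrier above the reactant at its lowest located minimum, in free energy (harmonic, 1 atm) at ωB97M-V/def2-TZVP//B3LYP-D3(BJ)/def2-SVP in the gas phase. The treatment of the low modes enters with an 8.9 kcal/mol barrier above the reactant at its lowest located minimum, in free energy (low modes after Grimme, 1 atm) at ωB97M-V/def2-TZVP//B3LYP-D3(BJ)/def2-SVP in the gas phase. The standard state is the remaining choice, and here we meet a 9.3 kcal/mol barrier above the reactant at its lowest located minimum, in free energy (harmonic, 1 M) at ωB97M-V/def2-TZVP//B3LYP-D3(BJ)/def2-SVP in the gas phase, and then an 8.9 kcal/mol barrier above the reactant at its lowest located minimum, in free energy (low modes after Grimme, 1 M) at ωB97M-V/def2-TZVP//B3LYP-D3(BJ)/def2-SVP in the gas phase.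

Now the starting point of the count. This step begins from a single molecule, so the count begins at that molecule. The end of the path is a starting point of its own, and from there the calculation arrives at an 8.3 kcal/mol barrier above the minimum at the reactant end of the path, in electronic energy at ωB97M-V/def2-TZVP//B3LYP-D3(BJ)/def2-SVP in the gas phase.

Finally, where does the step lead? The step has a -44.0 kcal/mol reaction energy between the minima at the two ends of the path, in electronic energy at B3LYP-D3(BJ)/def2-SVP in the gas phase. It also has a -52.1 kcal/mol reaction energy between the minima at the two ends of the path, in electronic energy at ωB97M-V/def2-TZVP//B3LYP-D3(BJ)/def2-SVP in the gas phase.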